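Here at the board we start with what sits on the reacting atoms of `O=C[c:3]1nc[cH:8][n:4][n:2]1.CC(C)(C=O)[C:1]#[CH:9]>>CC(C)(C=O)[c:1]1[c:3](C=O)nc[cH:8][cH:9]1.[N:4]#[N:2]`. The left-hand ring has six atoms, three of them nitrogen. In that ring C3 carries a formyl group and is bonded to N2, C8 carries a hydrogen and is bonded to N4, and N2 and N4 are bonded to each other. On the alkyne, C1 carries a quaternary carbon with two methyl groups and a second formyl group, and C9 carries a hydrogen. Two bonds must form, C3-C1 and C8-C9. Two must break, C3-N2 and N4-C8. That frees N2 and N4 as `N#N` and leaves the pyridine `CC(C)(C=O)[c:1]1[cH:9][cH:8]cn[c:3]1C=O`, in which the carbons C1 and C3 are neighbours, each with its substituent.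

We have three things to ask. Does the path stop anywhere between its two ends, say at a bicyclic adduct? How high is the saddle point? And how far does that height depend on the kind of energy we quote, given that one saddle point can carry several correct numbers?

The step drawn here, read from left to right, is a Diels-Alder reaction of a triazine or pyridazine with an alkyne in which dinitrogen leaves in the same kinetic step. From the saddle point the path followed at this level leads down to the aromatic ring and dinitrogen and passes the bicyclic adduct's geometry without stopping at a minimum.

Now to the height of that saddle point. We fix our convention here: unless something else is named, barriers are counted from the separated molecules and given in electronic energy, in the gas phase, at ωB97M-V/def2-TZVP//B3LYP-D3(BJ)/def2-SVP. We begin with the bare number, and the calculation finds a barrier that comes to 24.1 kcal/mol in electronic energy above the separated molecules at ωB97M-V/def2-TZVP//B3LYP-D3(BJ)/def2-SVP in the gas phase. Next on the board is zero-point energy, and the saddle point stands at a barrier that comes to 24.9 kcal/mol in electronic energy with zero-point energy above the separated molecules at ωB97M-V/def2-TZVP//B3LYP-D3(BJ)/def2-SVP in the gas phase. Enthalpy is the next entry, with a barrier that comes to 24.2 kcal/mol in enthalpy above the separated molecules at ωB97M-V/def2-TZVP//B3LYP-D3(BJ)/def2-SVP in the gas phase.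

The free energy of activation is the difference in free energy between the saddle point and the separated molecules in their standard state. With the harmonic treatment of the vibrations, we write down a barrier that comes to 39.0 kcal/mol in free energy (harmonic, 1 atm) above the separated molecules at ωB97M-V/def2-TZVP//B3LYP-D3(BJ)/def2-SVP in the gas phase. Treating the low modes after Grimme, we arrive at a barrier that comes to 39.3 kcal/mol in free energy (low modes after Grimme, 1 atm) above the separated molecules at ωB97M-V/def2-TZVP//B3LYP-D3(BJ)/def2-SVP in the gas phase. The standard state is the remaining choice on the board. In the harmonic treatment, the entry for it is a barrier that comes to 37.1 kcal/mol in free energy (harmonic, 1 M) above the separated molecules at ωB97M-V/def2-TZVP//B3LYP-D3(BJ)/def2-SVP in the gas phase. With the low modes after Grimme, the entry is a barrier that comes to 37.4 kcal/mol in free energy (low modes after Grimme, 1 M) above the separated molecules at ωB97M-V/def2-TZVP//B3LYP-D3(BJ)/def2-SVP in the gas phase.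

Where does the step lead? The step shows a reaction energy of -97.6 kcal/mol in electronic energy between the minima at the two ends of the path at B3LYP-D3(BJ)/def2-SVP in the gas phase. The step has a reaction energy of -100.0 kcal/mol in electronic energy between the minima at the two ends of the path at ωB97M-V/def2-TZVP//B3LYP-D3(BJ)/def2-SVP in the gas phase.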